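`N#Cc1ccc([N:5]=[N+:6]=[N-:3])cc1.CO/[CH:1]=[CH:2]/C#N`

Look at the ring of five atoms in which the bonds change, N5, N6, N3, C1 and C2, and read the reaction as drawn: `N#Cc1ccc([N:5]=[N+:6]=[N-:3])cc1.CO/[CH:1]=[CH:2]/C#N>>CO[C@@H:1]1[N:3]=[N:6][N:5](c2ccc(C#N)cc2)[C@H:2]1C#N`. The step drawn here, read from left to right, is a 1,3-dipolar cycloaddition of an azide to an alkene. Partner A is `N#Cc1ccc([N:5]=[N+:6]=[N-:3])cc1`, which bears N3, N5 and N6, and partner B is `CO/[CH:1]=[CH:2]/C#N`, which bears C1 and C2.

What has to happen? Two bonds form, N5-C2 and N3-C1, and they close the ring. N5-N6 drops to a single bond, and C2-C1 drops to a single bond. Now check the neighbours of the reacting atoms. N5 carries the benzene ring with its cyano group, C1 carries the methoxy group and C2 carries a cyano group. You have two different ends on each partner, and that leaves you with questions. Do the new bonds form in one stage? How far has each come at the transition state? Which partner gives electrons to the other? What does it cost to bend each partner into shape?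

Take the path itself: the path runs in one stage. Now the geometry. The transition state has lengths of 2.10 Å for N5-C2 and 2.03 Å for N3-C1 at the transition state. Compare the product end of the path, with N5-C2 measuring 1.46 Å at the product end of the path and N3-C1 measuring 1.48 Å.

How far along is each bond? Here by bond order is meant the Wiberg bond order in the IAO basis, by charge the IAO charge, at B3LYP-D3(BJ)/def2-SVP. N5-C2 stands at 37% of its change in bond order at the transition state, and N3-C1 stands at 44% of its change in bond order. And the bonds that lose order? The transition state has N5-N6 with a bond order of 1.37 and C2-C1 with a bond order of 1.33. Where does that put the saddle point between the two ends? This is a central transition state.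

Now the electrons. Which way do they move between the partners? Partner B has given up 0.09 e of charge at the transition state, and partner A has taken up 0.09 e of charge at the transition state.

Energies come next: energies are given in electronic energy at ωB97M-V/def2-TZVP//B3LYP-D3(BJ)/def2-SVP in the gas phase and a barrier is counted from the complex of the two partners, unless something else is named. How high is the climb? The calculation gives a barrier that comes to 29.1 kcal/mol above the complex of the two partners, in electronic energy at ωB97M-V/def2-TZVP//B3LYP-D3(BJ)/def2-SVP in the gas phase. What does it cost to bend each partner into shape? The electronic distortion energy of partner B at B3LYP-D3(BJ)/def2-SVP in the gas phase, 13.1 kcal/mol, is smaller than that of partner A, 26.9 kcal/mol. Against that stands an electronic interaction energy of -20.0 kcal/mol between the two distorted partners at the transition state at B3LYP-D3(BJ)/def2-SVP in the gas phase. And where does the step end? The path arrives at a reaction energy that comes to -17.8 kcal/mol between the minima at the two ends of the path, in electronic energy at ωB97M-V/def2-TZVP//B3LYP-D3(BJ)/def2-SVP in the gas phase.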